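How do I read the step `Cc1ccc(C[S@H+:9][SiH2-:4])cc1>>Cc1ccc(C[S:9][SiH3:4])cc1`: which bonds change, and how is its barrier corrected?

The bond to be made is Si4-H9, and the bond to be broken is S9-H9. The step drawn here, read from left to right, is a shift of a hydrogen from sulfur to silicon in the Lewis adduct of a silylene with a single thiol molecule, the second half of the insertion into the S-H bond, computed in the gas phase. Start with the reactant, on the left of the arrow. S9 carries a formal positive charge and three bonds: one to H9, one to Si4, and one to the methylene carbon of a para-methylbenzyl group. Si4 carries a formal negative charge and also has three bonds: one to S9 and two to hydrogen atoms that bear no label. The molecule as a whole has no net charge, with its two formal charges on neighbouring atoms. As drawn, H9 is bonded to S9 alone. Each side of the arrow holds one molecule, and H9 is the atom that changes partner. In the product `Cc1ccc(C[S:9][SiH3:4])cc1`, the new bond is Si4-H9. Si4 now bears three hydrogens and no formal charge, while S9 bears no hydrogen and no formal charge, and its two bonds go to Si4 and to the methylene carbon.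

Harmonic frequencies, geometries and energies all come from B3LYP-D3(BJ)/def2-SVP; an ideal gas, 1 atm, 298.15 K; both barriers are heights above the reactant at its lowest located minimum; throughout this class one molecule passes through the saddle point. Zero-point energy, thermal enthalpy and entropy all change on the way up; the first two changes, and minus the temperature times the third, make the electronic barrier a free energy of activation. The correction of -2.1 kcal/mol carries this step's electronic barrier, 16.1 kcal/mol, to the barrier in free energy, 14.0 kcal/mol. The class is counted over 141 steps: their median correction is -2.2 kcal/mol, and four in five of them fall between -2.8 kcal/mol and -1.7 kcal/mol; the step told here lies inside that range. The class's lesson for a further step: electronic barrier less 2.2 kcal/mol for the barrier in free energy; a margin of 0.6 kcal/mol covered at least four in five counted steps. What the median correction gives here, 13.9 kcal/mol, misses the computed 14.0 kcal/mol by 0.1 kcal/mol: inside the margin.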